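What path does the step `Cl[C:3]([CH:8]=[CH2:1])=[CH2:9].c1ccc([C:2](c2ccccc2)=[S:4])cc1>>Cl[C:3]1=[CH:8][CH2:1][S:4][C:2](c2ccccc2)(c2ccccc2)[CH2:9]1` take, and how high is its barrier?

The chlorine sits on C3, and C3 also carries the methylene end C9 through a double bond. C8, a carbon with one hydrogen, links C3 to the second methylene end, C1. Two phenyl groups sit on C2, and C2 is doubly bonded to S4, which carries no other group. Partner A is `[CH2:1]=[CH:8][C:3](=[CH2:9])Cl`, which bears C1, C3, C8 and C9, and partner B is `[S:4]=[C:2](c1ccccc1)c1ccccc1`, which bears C2 and S4. As drawn, from left to right, this step is a hetero-Diels-Alder reaction of a diene with a thiocarbonyl compound.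

Two bonds form, C9-C2 and C1-S4. The product as drawn holds a six-membered ring. C2-S4 drops to a single bond, C9-C3 and C8-C1 each drop to a single bond, and C3-C8 rises to a double bond. In the product the chlorine stands on a ring carbon of that double bond. How long are the two forming bonds at the transition state, how far has each come, which partner gives electrons, and is there an intermediate on the way?

The optimised saddle point has 2.43 Å for C9-C2 and 2.29 Å for C1-S4 at the transition state, and its motion along the path is a single imaginary frequency of 378i cm-1. The new bonds end up as C9-C2 measuring 1.54 Å at the product end of the path and C1-S4 measuring 1.82 Å.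

How far has each bond come? The charges are IAO charges and the bond orders are of Wiberg's kind, in the IAO basis, at B3LYP-D3(BJ)/def2-SVP. The saddle point carries a bond order of 0.29 for C9-C2 at the transition state and a bond order of 0.49 for C1-S4. In terms of progress, C9-C2 stands at 29% of its change in bond order, and C1-S4 stands at 48% of its change in bond order. For the bonds of the old framework, the calculation has a bond order of 1.36 for C2-S4, joined by a bond order of 1.50 for C9-C3 and a bond order of 1.43 for C8-C1. The path runs in one stage, and this is an early transition state.

Which partner gives electrons? The gap from the HOMO of partner A to the LUMO of partner B at B3LYP-D3(BJ)/def2-SVP, 4.2 eV, is smaller than the gap from the HOMO of partner B to the LUMO of partner A at B3LYP-D3(BJ)/def2-SVP, 4.5 eV. At the saddle point, partner A has given up 0.06 e of charge at the transition state, and partner B has taken up 0.06 e of charge at the transition state.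

How high is the climb? Energies are given in electronic energy at ωB97M-V/def2-TZVP//B3LYP-D3(BJ)/def2-SVP in the gas phase and a barrier is counted from the separated molecules, unless something else is named. The calculation gives a 15.3 kcal/mol barrier above the separated molecules, in electronic energy at ωB97M-V/def2-TZVP//B3LYP-D3(BJ)/def2-SVP in the gas phase. Where does the step end? The computed step closes with a -37.7 kcal/mol reaction energy between the separate, relaxed molecules of the two sides, in electronic energy at ωB97M-V/def2-TZVP//B3LYP-D3(BJ)/def2-SVP in the gas phase.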